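Which bonds have to be made and broken in `C/[CH:8]=[CH:2]\[C:9](C)(C)[CH:1]=O>>C[CH:8]([CH:1]=O)[CH:2]=[C:9](C)C`? By its class are meant the steps of two public data sets, computed anew, that share its pattern of bonds formed, broken and changed in order between the same elements. C1-C8 has to be made, and C9-C1 has to be broken. What is the molecule on the left? It is an open-chain aldehyde with no ring anywhere. C1 is the aldehyde carbon: it carries its oxygen and one hydrogen, and its bond to carbon runs to C9. C9 has four carbon neighbours: C1, C2 and two methyl groups. C2 bears one hydrogen and is joined by a double bond to C8, and C8 bears one hydrogen and a methyl group. As drawn, that double bond is cis: the methyl group on C8 and the carbon C9 stand on the same side of it. What has to happen to these atoms? The formyl group, which is C1 with its oxygen and hydrogen, has to leave C9 and arrive at C8, the other end of the alkene unit. No atom is gained or lost, and no hydrogen changes its carbon: reactant and product are isomers. Two further bonds change their order in the same step: C9-C2 rises to a double bond and C2-C8 drops to a single bond. The product is again an aldehyde: C8 now bears the formyl group beside its methyl group, its hydrogen and C2, and the new double bond ends at C9, which keeps its two methyl groups. What does the saddle point look like in outline? There the reacting atoms C1, C8, C2 and C9 form a ring of four atoms. Both barriers are electronic energies in the gas phase, counted from the minimum at the reactant end of the path, on geometries from B3LYP-D3(BJ)/def2-SVP. -0.1 kcal/mol: by so much this step's barrier moves from B3LYP/def2-SVP, 56.7 kcal/mol, to B3LYP-D3(BJ)/def2-SVP, 56.6 kcal/mol. Eight of ten of the 808 steps of its class computed alike show a move between -1.4 kcal/mol and +0.4 kcal/mol, with a median of -0.4 kcal/mol: this step lies inside that span. A small median move, -0.4 kcal/mol: what counts on a next step of this class computed alike is the allowance, 1.0 kcal/mol around the barrier at B3LYP/def2-SVP with the median added: it held in eight of ten or more of these steps. For this step the sum is 56.3 kcal/mol and the barrier at B3LYP-D3(BJ)/def2-SVP 56.6 kcal/mol: 0.3 kcal/mol apart, within the allowance; taken as it is, the barrier at B3LYP/def2-SVP misses that at B3LYP-D3(BJ)/def2-SVP by 0.1 kcal/mol; this step is itself among the 808 steps counted.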